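In `[cH:8]1[cH:11][cH:4][n:6][n:7][cH:5]1.CC(C)/[CH:2]=[CH:10]/[N+](=O)[O-]>>CC(C)[C@H:2]1[C@@H:4]2[CH:11]=[CH:8][C@@H:5]([N:7]=[N:6]2)[C@@H:10]1[N+](=O)[O-]`, you have to make two bonds, C4-C2 and C5-C10. As drawn, from left to right, this step is a Diels-Alder reaction of an azine with an alkene. And which bonds have to break? No bond breaks outright on the drawing. What do you have on the left? One molecule is pyridazine, a six-membered ring of four carbons and two neighbouring nitrogens. The other is an alkene whose double bond C2-C10 carries an isopropyl group on C2 and a nitro group on C10, with one hydrogen on each of these carbons. In the ring, the reacting atoms are C4 and C5, each bound to one hydrogen and to a ring nitrogen: C4 to N6 and C5 to N7. What do you have on the right? You have one bicyclic molecule with C4 and C5 as its bridgeheads, joined by three bridges of two atoms each: N6-N7, C8-C11 and C2-C10. What becomes of the bonds you have not yet named? C2-C10 drops to a single bond. C4-N6 and N7-C5 drop to single bonds, and N6-N7 rises to a double bond. C11-C4 and C8-C5 drop to single bonds, and C8-C11 rises to a double bond. Both levels are run on one set of geometries, from B3LYP-D3(BJ)/def2-SVP; all energies are electronic energies in the gas phase; reaction energies are differences between the separate, relaxed molecules of the two sides. This step's reaction energy reads -7.7 kcal/mol at B3LYP-D3(BJ)/def2-SVP and -0.5 kcal/mol at B3LYP-D3(BJ)/def2-TZVP; the shift is +7.2 kcal/mol. Within the class, over 586 counted steps, shifts run from +5.1 kcal/mol to +7.5 kcal/mol in eight cases of ten, with a median of +6.0 kcal/mol; among those counted, this step lies inside that span. Given a further step of the class, the class's rule gives its reaction energy at B3LYP-D3(BJ)/def2-TZVP as the one at B3LYP-D3(BJ)/def2-SVP plus 6.0 kcal/mol, allowing 1.5 kcal/mol, as far as that span reaches from the median; the margin is on the shift between the two levels alone, not on how accurate either level is. For this step the rule yields -7.7 kcal/mol plus 6.0 kcal/mol, that is -1.7 kcal/mol; the value computed at B3LYP-D3(BJ)/def2-TZVP is -0.5 kcal/mol, a gap of 1.2 kcal/mol, inside the margin. For steps of this kind the more reliable ωB97M-V/def2-TZVP puts the reaction energy about 10 kcal/mol lower than B3LYP-D3(BJ)/def2-TZVP does, which would make it about -10 kcal/mol for this step.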